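Start with what is drawn. In `C/[N+:7]([CH2-:4])=[CH:3]/[C:2](C)=O`, C3 carries the acetyl group, with C2 as its carbonyl carbon. C4 is a methylene end with hydrogens on it and no other group. N7 stands between those two ends and bears a methyl group; it is drawn with the formal positive charge, and C4 with the formal negative charge. The other molecule, `c1coc([C:5]#[CH:10])n1`, is a terminal alkyne: C5 bears the oxazole ring and C10 bears a hydrogen. So each molecule brings one substituted carbon and one unsubstituted carbon to the reaction.

That gives a fork, with two ways of pairing the ends. In `C/[N+:7]([CH2-:4])=[CH:3]/[C:2](C)=O.c1coc([C:5]#[CH:10])n1>>C[N:7]1[CH2:4][CH:10]=[C:5](c2ncco2)[C@H:3]1[C:2](C)=O`, C3-C5 and C4-C10 form. This is the substituted carbon at substituted carbon path, and it puts the acetyl group and the oxazole ring on neighbouring ring carbons of `CC(=O)[C@@H]1C(c2ncco2)=CCN1C`. In `C/[N+:7]([CH2-:4])=[CH:3]/[C:2](C)=[O:9].c1coc([C:5]#[CH:10])n1>>C[N:7]1[CH2:4][C:5](c2ncco2)=[CH:10][C@@H:3]1[C:2](C)=[O:9]`, C3-C10 and C4-C5 form. This is the substituted carbon at unsubstituted carbon path, and C10 ends up between the carbons bearing those two groups in `CC(=O)[C@H]1C=C(c2ncco2)CN1C`. Either product holds a five-membered ring, and what is drawn as a triple bond in the alkyne is drawn as a double bond in the ring, while the C3-N7 double bond becomes a single bond.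

The forecaster reasoned that the acetyl group would draw negative charge away from C3 and leave C4 as the more nucleophilic end. The forecaster reasoned that conjugation with the oxazole ring would put the largest coefficient of the lowest unoccupied orbital of the alkyne on C10. Pairing C4 with C10 should then bring C3 to C5 in the same event. The forecaster thought that acetyl and oxazole on adjacent carbons would pull the other way, but it judged that this would merely trim the margin. The forecaster expected that the substituted carbon at substituted carbon path would have the lower barrier.

Unless something else is named, an energy here is an electronic energy at ωB97M-V/def2-TZVP on geometries from B3LYP-D3(BJ)/def2-SVP in the gas phase and a barrier is counted from the separated molecules. The blind forecast that the substituted carbon at substituted carbon path would have the lower barrier does not hold: the barrier in electronic energy above the separated molecules at ωB97M-V/def2-TZVP//B3LYP-D3(BJ)/def2-SVP in the gas phase on the substituted carbon at unsubstituted carbon path, 3.5 kcal/mol, and that on the substituted carbon at substituted carbon path, 3.1 kcal/mol, are about the same.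

Where do the two transition states stand? In both, the acetyl carbonyl group is s-cis to the reacting C3-N7 double bond. Two lengths per path tell how the ring is closing. One path has 2.72 Å for C3-C5 and 2.20 Å for C4-C10 at the transition state of the substituted carbon at substituted carbon path. The other has 2.36 Å for C3-C10 and 2.42 Å for C4-C5 at the transition state of the substituted carbon at unsubstituted carbon path.

Back to the two barriers, set side by side: the barrier in electronic energy above the separated molecules at ωB97M-V/def2-TZVP//B3LYP-D3(BJ)/def2-SVP in the gas phase of the substituted carbon at substituted carbon path and that of the substituted carbon at unsubstituted carbon path lie 0.4 kcal/mol apart, which counts as about the same. The substituted carbon at substituted carbon path and the substituted carbon at unsubstituted carbon path lie too close to name a winner.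

How far have the bonds come at these two saddle points? By bond order is meant the Wiberg bond order in the IAO basis, at B3LYP-D3(BJ)/def2-SVP. The transition state is early in both paths. The mean share of their change in bond order that the two forming bonds have made at the transition state of the substituted carbon at unsubstituted carbon path, 24%, and that at the transition state of the substituted carbon at substituted carbon path, 22%, are about the same.

The balance between the two forming bonds comes next. The synchronicity at the transition state of the substituted carbon at substituted carbon path, 0.58, is smaller than that at the transition state of the substituted carbon at unsubstituted carbon path, 0.94. Bond by bond, at the transition state of the substituted carbon at substituted carbon path, C3-C5 is less advanced than C4-C10, and at the transition state of the substituted carbon at unsubstituted carbon path, C3-C10 and C4-C5 are about equally far along.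

What do the two products come to against the starting molecules? The reaction energy in electronic energy between the separate, relaxed molecules of the two sides at ωB97M-V/def2-TZVP//B3LYP-D3(BJ)/def2-SVP in the gas phase on the substituted carbon at unsubstituted carbon path, -77.4 kcal/mol, and that on the substituted carbon at substituted carbon path, -77.2 kcal/mol, are about the same.

Last, the two barriers again, from the method that gave the geometries: the barrier in electronic energy above the separated molecules at B3LYP-D3(BJ)/def2-SVP in the gas phase on the substituted carbon at substituted carbon path, -2.2 kcal/mol, is lower than that on the substituted carbon at unsubstituted carbon path, 0.6 kcal/mol.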